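A: What can be said about this barrier before anything is computed for this molecule? I propose we read the drawings, find the class of reactions it belongs to, and let the class speak.

B: Then start with the drawings.

A: The reactant is `C[C:9](C)(O)[C:4](=O)/[CH:6]=[CH:7]/O` and the product is `C[C:9](C)(O)[C@H:7](O)[CH:6]=[C:4]=O`. C9 is the carbon that carries two methyl groups and a hydroxyl group. In the reactant it is bonded to the ketone carbon C4. In the product it is bonded to C7, the carbon that bears the other hydroxyl group.

B: So C9 migrates. Name the bonds.

A: C9-C7 forms and C9-C4 breaks. Between the two ends lies C6. C4-C6 rises to a double bond, and C7-C6 drops to a single bond. The oxygen on C4 stays, so a ketene end is drawn in the product.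

B: And the reacting atoms?

A: C9, C4, C6 and C7 form a ring of four atoms at the transition state. Now to the wider set of migrations.

What makes these reactions one class: C9-C7 forms, C9-C4 breaks, and C4-C6 and C7-C6 change their bond order; one reactant molecule; the RGD1 data set, computed anew at B3LYP-D3(BJ)/def2-SVP. Nothing else is shared by rule. The numbers of the class are counted over 55 of the reactions of this class from the RGD1 data set that we have computed anew, each with a path of our own that joins its two ends.

B: Geometry next. How long is the forming bond at those saddle points?

A: The collection shows a median C9-C7 length of 1.96 Å at the transition states of the class, with a 10th-percentile C9-C7 length of 1.73 Å. For the breaking bond there is a 90th-percentile C9-C4 length of 2.33 Å.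

B: What does that give for our molecule, and what did its own optimised saddle point show?

A: For the forming bond, the class card's estimate of 1.95 Å for C9-C7 at the transition state, made without this reaction, came out 0.55 Å too short. For the breaking bond, the class card's estimate of 1.94 Å for C9-C4 at the transition state, made without this reaction, came out 0.34 Å too short. The optimised structure has C9-C7 at 2.50 Å and C9-C4 at 2.28 Å at the transition state.

B: Which of the two distances is the greater at this saddle point?

A: Here C9-C4 at the transition state, 2.28 Å, is shorter than C9-C7, 2.50 Å.

B: Lengths alone do not tell how far a bond has changed. On what scale is that judged?

A: For that, the bond orders are of Wiberg's kind, in the IAO basis, at B3LYP-D3(BJ)/def2-SVP. On that scale, at the transition state, C9-C7 is less advanced than C9-C4. As for its place along the path, the saddle point is central.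

B: Now the energies. State the convention.

A: Throughout, barriers are counted from the minimum at the reactant end of the path; unless something else is named they are given in electronic energy, in the gas phase, at ωB97M-V/def2-TZVP//B3LYP-D3(BJ)/def2-SVP.

B: Where is the anchor?

A: The collection has a median barrier of the class of 66.0 kcal/mol in electronic energy above the minimum at the reactant end of the path. Toward its other end stands a 10th-percentile barrier of the class of 47.8 kcal/mol.

B: How far can such a card be trusted?

A: Its own test yields a mean absolute error of 13.1 kcal/mol for the card's own estimate of the barrier in electronic energy (the median of the other members), each member left out in turn. In the same test, for 7% of the members the left-out estimate lies within two kcal/mol of the calculated barrier.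

B: And for our migration?

A: In this case the class card's estimate of 65.7 kcal/mol for the barrier in electronic energy above the minimum at the reactant end of the path at ωB97M-V/def2-TZVP//B3LYP-D3(BJ)/def2-SVP in the gas phase, made without this reaction, came out 14.0 kcal/mol too low.

B: So what does this reaction's own path show?

A: Between its ends the path has a reaction energy of 8.3 kcal/mol in electronic energy between the minima at the two ends of the path at ωB97M-V/def2-TZVP//B3LYP-D3(BJ)/def2-SVP in the gas phase. The climb to the saddle point comes out as a barrier of 79.7 kcal/mol in electronic energy above the minimum at the reactant end of the path at ωB97M-V/def2-TZVP//B3LYP-D3(BJ)/def2-SVP in the gas phase.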